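Reading `Br[C:4]([CH:8]=[CH2:5])=[CH2:6].O=C[C:7](F)=[CH2:2]>>O=C[C@:7]1(F)[CH2:5][CH:8]=[C:4](Br)[CH2:6][CH2:2]1` for what sits where: C4 carries bromine and is an inner carbon of the diene, and C8, the other inner carbon, has a hydrogen and no other substituent. The methylene ends are C6, bonded to C4, and C5, bonded to C8. On the other partner, C7 carries fluorine and the formyl group, and C2 is a methylene end. Two new bonds form, C5-C7 and C6-C2. C8-C4 rises to a double bond, and C5-C8, C4-C6 and C7-C2 each drop to a single bond. The drawn product is a six-membered ring with bromine on C4, and with fluorine and the formyl group on C7.

The step drawn here, read from left to right, is a Diels-Alder reaction.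

The saddle point and the minima on both sides were optimised at B3LYP-D3(BJ)/def2-SVP. At the saddle point the reacting atoms form a ring of six atoms, in the exo arrangement. Every other level here is a single point on those structures. Questions for later me: how high is the barrier at the geometry's own level, how far does the number differ with another basis set or another functional, and how far does the reaction energy differ?

Unless the sentence names something else, read every energy as electronic energy at B3LYP-D3(BJ)/def2-SVP in the gas phase and every barrier as measured from the separated molecules.

At the geometry's own level, the calculation finds a barrier of 9.6 kcal/mol in electronic energy above the separated molecules at B3LYP-D3(BJ)/def2-SVP in the gas phase. Beside it stands a reaction energy that comes to -48.6 kcal/mol in electronic energy between the separate, relaxed molecules of the two sides at B3LYP-D3(BJ)/def2-SVP in the gas phase.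

Now the same functional with another basis set. This single point yields a barrier of 8.9 kcal/mol in electronic energy above the separated molecules at B3LYP-D3(BJ)/6-31G(d)//B3LYP-D3(BJ)/def2-SVP in the gas phase. For the overall step it has a reaction energy that comes to -49.0 kcal/mol in electronic energy between the separate, relaxed molecules of the two sides at B3LYP-D3(BJ)/6-31G(d)//B3LYP-D3(BJ)/def2-SVP in the gas phase. Set against B3LYP-D3(BJ)/def2-SVP, B3LYP-D3(BJ)/6-31G(d)//B3LYP-D3(BJ)/def2-SVP moves the barrier, counted from the separated molecules, by 0.7 kcal/mol: the two values count as about the same; both barriers are in electronic energy in the gas phase.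

A second functional comes next, on the basis set just used. Here the step has a barrier of 13.1 kcal/mol in electronic energy above the separated molecules at M06-2X/6-31G(d)//B3LYP-D3(BJ)/def2-SVP in the gas phase. The two sides of the step are separated by a reaction energy that comes to -54.7 kcal/mol in electronic energy between the separate, relaxed molecules of the two sides at M06-2X/6-31G(d)//B3LYP-D3(BJ)/def2-SVP in the gas phase. Set against B3LYP-D3(BJ)/def2-SVP, M06-2X/6-31G(d)//B3LYP-D3(BJ)/def2-SVP raises the barrier, counted from the separated molecules, by 3.5 kcal/mol; both barriers are in electronic energy in the gas phase.

What happens with that second functional on a different basis set? On those geometries the step now has a barrier of 16.0 kcal/mol in electronic energy above the separated molecules at M06-2X/def2-TZVP//B3LYP-D3(BJ)/def2-SVP in the gas phase. Its overall figure is a reaction energy that comes to -48.8 kcal/mol in electronic energy between the separate, relaxed molecules of the two sides at M06-2X/def2-TZVP//B3LYP-D3(BJ)/def2-SVP in the gas phase. Set against B3LYP-D3(BJ)/def2-SVP, M06-2X/def2-TZVP//B3LYP-D3(BJ)/def2-SVP raises the barrier, counted from the separated molecules, by 6.4 kcal/mol; both barriers are in electronic energy in the gas phase.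

Two further functionals remain, each on the basis set of that last single point. The first of them yields a barrier of 10.1 kcal/mol in electronic energy above the separated molecules at PBE0-D3(BJ)/def2-TZVP//B3LYP-D3(BJ)/def2-SVP in the gas phase. With it goes a reaction energy that comes to -53.1 kcal/mol in electronic energy between the separate, relaxed molecules of the two sides at PBE0-D3(BJ)/def2-TZVP//B3LYP-D3(BJ)/def2-SVP in the gas phase. Set against B3LYP-D3(BJ)/def2-SVP, PBE0-D3(BJ)/def2-TZVP//B3LYP-D3(BJ)/def2-SVP moves the barrier, counted from the separated molecules, by 0.5 kcal/mol: the two values count as about the same; both barriers are in electronic energy in the gas phase.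

The final single point on these structures has a barrier of 16.9 kcal/mol in electronic energy above the separated molecules at ωB97X-D/def2-TZVP//B3LYP-D3(BJ)/def2-SVP in the gas phase. For the overall step it gives a reaction energy that comes to -49.7 kcal/mol in electronic energy between the separate, relaxed molecules of the two sides at ωB97X-D/def2-TZVP//B3LYP-D3(BJ)/def2-SVP in the gas phase. Set against B3LYP-D3(BJ)/def2-SVP, ωB97X-D/def2-TZVP//B3LYP-D3(BJ)/def2-SVP raises the barrier, counted from the separated molecules, by 7.3 kcal/mol; both barriers are in electronic energy in the gas phase.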